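What do the two reactions below do to their bonds, and what does the calculation give for the climb from each reactant to its saddle point?

The first reaction is `C=[CH:12][O:11]/[C:8](N)=[CH:9]/C>>C=[CH:12][CH:9](C)[C:8](N)=[O:11]`, and the second reaction is `CC1(C)N[N:1]([CH:7]=[CH2:5])[C:13]1=[CH2:2]>>CC(C)(N/[N:1]=[CH:7]/[CH3:5])[C:13]#[CH:2]`.

The first reaction starts from one open-chain molecule with no ring anywhere in its drawing. At its middle stands an oxygen, O11, that holds two carbons. On one side of O11 sits a vinyl group, whose inner carbon is C12 and whose outer carbon is an unlabelled methylene end. On the other side sits C8, which bears an amino group and is double-bonded to C9. C9 in turn carries one methyl group and one hydrogen. The molecule is a vinyl ether of an enol, with the amino group on the enol carbon that holds the oxygen.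

Four bonds change. The vinyl group leaves O11 and moves over to C9: C12-O11 breaks and C12-C9 forms. Between the two atoms of the old enol and its oxygen the order changes as well: C8-O11 rises to a double bond and C8-C9 drops to a single bond. Every bond to hydrogen in the reactant stands again in the product, and the hydrogen on C9 stays on C9. At the saddle point the reacting atoms C12, O11, C8 and C9 form a ring of four atoms. What stands at the end and was absent at the start is an amide group: C8 now holds the amino group and a carbonyl oxygen, O11. C9 has become a saturated carbon with four different neighbours: a methyl group, a hydrogen, the vinyl group and the amide carbon. The vinyl group itself comes through whole, with C12 still double-bonded to its methylene end.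

All barriers here stand at ωB97M-V/def2-TZVP on geometries from B3LYP-D3(BJ)/def2-SVP in the gas phase; each barrier is counted from the minimum at the reactant end of the path. A frequency calculation at B3LYP-D3(BJ)/def2-SVP gives the zero-point and thermal terms; the temperature is 298.15 K. The first reaction's barrier in kcal/mol: electronic energy 53.3; with zero-point energy 51.5; enthalpy 51.2; free energy (harmonic, 1 atm) 52.2; free energy (low modes after Grimme, 1 M) 51.9.

The second reaction starts from a ring. Going round it, the drawing has N1, then the other nitrogen, which bears one hydrogen, then a carbon with two methyl groups, then C13, which is bonded back to N1, so the ring holds four atoms. Two unsaturated groups hang on this ring. N1 carries a vinyl group, with C7 as its inner carbon and C5 as its methylene end. C13 carries a double bond outside the ring to C2, a methylene end with two hydrogens, one of them H2.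

Three bonds are drawn as lost or new, and three others change in order. H2 leaves C2 and arrives on C5: C2-H2 breaks and C5-H2 forms. N1-C13 breaks as well, and the ring opens there. Along the atoms between, C13-C2 rises to a triple bond, C7-N1 rises to a double bond and C5-C7 drops to a single bond. At the saddle point H2, C2, C13, N1, C7 and C5 form a ring of six atoms. The product is open-chain, and two new groups stand in it. One is a terminal alkyne on the carbon with the two methyl groups, with C2 keeping one hydrogen. The other is a carbon-nitrogen double bond between N1 and C7, and C5 ends as a methyl group. The nitrogen with its hydrogen stays between them, still bonded to N1.

For the second reaction, in kcal/mol: 57.4 in electronic energy, 53.6 with zero-point energy, 53.2 as an enthalpy, 54.3 as a free energy (harmonic, 1 atm), 54.2 as a free energy (low modes after Grimme, 1 M).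

Both reactants are single neutral molecules. From 1 atm to 1 M neither free-energy barrier moves: in each reaction one species becomes one saddle point. The low modes' treatment after Grimme moves the first reaction's barrier by about -0.2 and the second's by about -0.1 kcal/mol in the last step, apart from the standard state.

Read off the drawings, the two reactions share one motif: a vinyl group sits on a heteroatom in each reactant, and each product holds a new double bond to that heteroatom, a carbon-oxygen one in the amide and a carbon-nitrogen one in the open chain. Each reactant also holds two carbon-carbon double bonds. Beyond that they part. The open-chain ether carries one oxygen and one nitrogen, the ring compound two nitrogens and no oxygen. In the ether the vinyl group travels whole from oxygen to carbon; in the ring compound it stays on its nitrogen and ends as a chain with a methyl end. The ring of reacting atoms has four members in the ether and six in the ring compound, and a drawn ring opens in the ring compound alone.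

Placed side by side, the ether and the ring compound part ways at many atoms, and in the second reaction a hydrogen is among the atoms whose bonds form or break, in the first reaction none is; both start from one molecule and end as one; the two are paired because their electronic barriers lie within 5.0 kcal/mol, their heavy atoms within three, they share no molecule and are not of one class. In electronic energy the second reaction's barrier is the higher by 4.1 kcal/mol, in free energy (low modes after Grimme, 1 M) by 2.3 kcal/mol: the gap has shrunk by 1.8 kcal/mol. Zero-point energy changes the first reaction's barrier less the second's by +2.0, the step to enthalpy by +0.1, the step to free energy by -0.1 and the last step by -0.2 kcal/mol: +1.8 kcal/mol in all, from -4.1 kcal/mol in electronic energy to -2.3 kcal/mol in free energy (low modes after Grimme, 1 M); a plus raises the first reaction's barrier against the second's. No other step moves the gap as far as zero-point energy does; among pairs of this kind (a hydrogen at the changing bonds in one reaction alone; both from one molecule to one) drawn as this one is, computed alike, in which one step leads at all, it is that step in 74 of every 100. Adding zero-point energy moves the second reaction's barrier by -3.8 and the first reaction's by -1.8 kcal/mol: the second reaction's step is the lower by 2.0 kcal/mol.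

C2-H2, which breaks, sits at the methylene end of the double bond outside the ring, on the carbon joined to C13. In the optimised structures, the first reaction has nine modes above 2,500 cm-1 in the reactant and nine at the saddle point; the second has twelve and eleven; in both the first count equals the number of bonds to hydrogen atoms; C2-H2, the one bond to hydrogen that breaks in the second reaction, stands beside one such mode that is missing at its saddle point; the first reaction has no bond to hydrogen that breaks and keeps every such mode. With the stretches of the bonds to hydrogen in both drawings set apart from everything else, the modes above 2,500 cm-1 move the first reaction's barrier by 0.0 and the second's by -4.6 kcal/mol: the second reaction's part is the lower by 4.6 kcal/mol; all other modes together move the first's by -1.8 and the second's by +0.8 kcal/mol. Of the two drawings at hand, the ring compound is the one that passes a hydrogen from carbon to carbon, and as in 79 of 100 pairs of this kind, the reaction with a hydrogen among the atoms whose bonds form or break has the lower zero-point step; this share is counted over all pairs of the kind, and asks only which zero-point step is the lower. In the second reaction one stretch of a bond to hydrogen, a mode above 2,500 cm-1, is there in the reactant and not at the saddle point: that of the bond that breaks; its zero-point energy comes off the barrier; all other modes together take back 2.6 kcal/mol of the 4.6 kcal/mol that the modes above 2,500 cm-1 put between the two zero-point steps.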